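Like any synthetic chemist, I read the drawing before I look at any number. The ketone `[O:8]=[C:4](c1ncco1)C1CC1` has its carbonyl carbon C4 attached to two rings: a three-membered carbon ring on one side, and on the other a five-membered ring holding one oxygen and one nitrogen, joined through the ring carbon that lies between those two atoms. O8 is the carbonyl oxygen. Its partner is the alcohol `[CH3:6][OH:7]`, a single carbon C6 joined to O7; H6 is on C6 and H7 is on O7. The whole change as drawn is `[CH3:6][OH:7].c1coc([C:4](C2CC2)=[O:8])n1>>[CH2:6]=[O:7].c1coc([C@H:4](C2CC2)[OH:8])n1`. As drawn, from left to right, this step is an uncatalysed transfer of two hydrogens from an alcohol to a carbonyl group.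

Reading the two sides against each other, H6 moves from C6 to C4, and H7 moves from O7 to O8. So H6-C4 forms and H7-O8 forms, while H6-C6 breaks and O7-H7 breaks. C4-O8 drops to a single bond, and C6-O7 rises to a double bond. The ketone ends up as the alcohol `[OH:8][C@H:4](c1ncco1)C1CC1`, with C4 holding the former H6, O8 and both rings, and the alcohol partner ends up as formaldehyde `C=O`. The drawing leaves open what this costs and how the bonds share the work.

For the calculation, the level is B3LYP-D3(BJ)/def2-SVP in the gas phase, the energies are given in electronic energy and a barrier is counted from the complex of the two partners, unless something else is named. As for the bonds, by bond order is meant the Wiberg bond order in the IAO basis. Watch H6 and H7, the two hydrogens that change partners. 6% into the stretch of the path in which the bonds change, the electronic energy at B3LYP-D3(BJ)/def2-SVP in the gas phase stands at 12.9 kcal/mol above the complex of the two partners; H6-C4 is 1.92 Å long (bond order 0.04), H7-O8 is 1.56 Å long (0.13), H6-C6 is 1.10 Å long (0.91), O7-H7 is 0.98 Å long (0.75).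

Where does the transition state lie? The transition state is reached at 48% of the stretch of the path in which the bonds change. Judged by how far the bond changes have come at the transition state, 56% on average (under 40% early, over 60% late), the transition state is central; the per cent of the stretch says where it lies on the way, which is another measure. How high is it? The climb comes out as a barrier of 37.0 kcal/mol at B3LYP-D3(BJ)/def2-SVP in the gas phase, in electronic energy, above the complex of the two partners, and beside it stands a barrier of 40.8 kcal/mol at ωB97M-V/def2-TZVP//B3LYP-D3(BJ)/def2-SVP in the gas phase, in electronic energy, above the complex of the two partners.

Do the two new bonds change together or one after the other? Along the path H7-O8 and H6-C4 change together. H7-O8 reaches half of its change at 43% of the stretch of the path in which the bonds change, and H6-C4 reaches half of its change at 48% of that stretch. How do the two bonds at H7 stand at the transition state? At the transition state, H7-O8 and O7-H7 are about equally far along. And the two bonds at H6? At the transition state, H6-C6 and H6-C4 are about equally far along. The path runs in one stage.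

Look again at H6, between C6 and C4, and at H7, between O7 and O8. 77% into the stretch of the path in which the bonds change, the electronic energy at B3LYP-D3(BJ)/def2-SVP in the gas phase stands at 28.5 kcal/mol above the complex of the two partners; H6-C4 is 1.13 Å long (bond order 0.78), H7-O8 is 0.99 Å long (0.74), H6-C6 is 1.67 Å long (0.13), O7-H7 is 1.59 Å long (0.12). The path goes on beyond the point at 77% of that stretch: the energy there is still 14.3 kcal/mol above the minimum at the product end of the path. The whole step carries a 14.2 kcal/mol reaction energy at B3LYP-D3(BJ)/def2-SVP in the gas phase, in electronic energy, between the minima at the two ends of the path.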